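The question is how high the barrier of the step `c1ccc([C:9]#[N+:2][S-:7])cc1.Clc1ccc([C:6]#[CH:1])cc1>>Clc1ccc(-[c:6]2[c:9](-c3ccccc3)[n:2][s:7][cH:1]2)cc1` is, and from what it is counted. As drawn, a phenyl group sits on C9, which is triply bonded to N2. N2 carries a formal positive charge, and its neighbour S7 carries a formal negative charge. In the other partner, a chlorophenyl group sits on C6, and C1 at the far end of the triple bond bears one hydrogen. C9-C6 forms, and S7-C1 forms in the same step. The product holds a five-membered ring.

The step drawn here, read from left to right, is a 1,3-dipolar cycloaddition of a nitrile sulfide to an alkyne.

The forecaster reasoned that both linear partners must bend on the way to the saddle point. It thought that an alkyne resists such distortion. It also expected some cost from bringing two aryl-bearing carbons into contact at C9-C6. On the energy of reaction, the forecaster reasoned that a labile dipole and an alkyne pi bond are traded for two new sigma bonds and a stabilised ring. It expected further gain from the two aryl groups conjugated to that ring.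

Energies are given in electronic energy at ωB97M-V/def2-TZVP//B3LYP-D3(BJ)/def2-SVP in the gas phase and a barrier is counted from the separated molecules, unless something else is named. The calculation finds a barrier that comes to 9.1 kcal/mol above the separated molecules, in electronic energy at ωB97M-V/def2-TZVP//B3LYP-D3(BJ)/def2-SVP in the gas phase. As for the height of this climb, the blind forecast of 16.0 kcal/mol for the barrier in electronic energy above the separated molecules at ωB97M-V/def2-TZVP//B3LYP-D3(BJ)/def2-SVP in the gas phase came out 6.9 kcal/mol too high.

The partners also meet in a complex at the reactant end of the path, and that minimum offers a second starting point. The same saddle point carries a barrier that comes to 17.3 kcal/mol above the complex of the two partners, in electronic energy at ωB97M-V/def2-TZVP//B3LYP-D3(BJ)/def2-SVP in the gas phase. For the distance between the two zeros, counted from the complex of the two partners the barrier in electronic energy at B3LYP-D3(BJ)/def2-SVP in the gas phase is 10.5 kcal/mol higher than counted from the separated molecules. One caution: in a basis of this size each partner borrows the other's basis functions once the two are close, which lowers the complex and the transition state by a few kcal/mol against the separated molecules (basis-set superposition).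

The next thing to vary is the method, with every structure kept in place. Keeping the structures of the saddle point and of the minima on both sides as B3LYP-D3(BJ)/def2-SVP gave them, the barrier in electronic energy above the separated molecules in the gas phase is 5.3 kcal/mol at B3LYP-D3(BJ)/def2-SVP, 5.4 kcal/mol at B3LYP-D3(BJ)/6-31G(d), 9.5 kcal/mol at M06-2X/6-311+G(d,p), 11.8 kcal/mol at ωB97X-D/def2-TZVP and 9.1 kcal/mol at ωB97M-V/def2-TZVP. Level by level, from B3LYP-D3(BJ)/def2-SVP to B3LYP-D3(BJ)/6-31G(d)//B3LYP-D3(BJ)/def2-SVP the barrier, counted from the separated molecules, moves by 0.1 kcal/mol: the two values count as about the same; both barriers are in electronic energy in the gas phase. Next, from B3LYP-D3(BJ)/def2-SVP to M06-2X/6-311+G(d,p)//B3LYP-D3(BJ)/def2-SVP the barrier, counted from the separated molecules, rises by 4.2 kcal/mol; both barriers are in electronic energy in the gas phase. Finally, from B3LYP-D3(BJ)/def2-SVP to ωB97X-D/def2-TZVP//B3LYP-D3(BJ)/def2-SVP the barrier, counted from the separated molecules, rises by 6.5 kcal/mol; both barriers are in electronic energy in the gas phase.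

Beyond the saddle point, the path runs on to the product `Clc1ccc(-c2csnc2-c2ccccc2)cc1`. The step has a reaction energy of -76.9 kcal/mol between the minima at the two ends of the path, in electronic energy at ωB97M-V/def2-TZVP//B3LYP-D3(BJ)/def2-SVP in the gas phase. The step also shows a reaction energy of -66.8 kcal/mol between the minima at the two ends of the path, in electronic energy at B3LYP-D3(BJ)/def2-SVP in the gas phase. The calculation adds a reaction energy of -85.1 kcal/mol between the separate, relaxed molecules of the two sides, in electronic energy at ωB97M-V/def2-TZVP//B3LYP-D3(BJ)/def2-SVP in the gas phase. The blind forecast of -68.0 kcal/mol for the reaction energy in electronic energy between the separate, relaxed molecules of the two sides at ωB97M-V/def2-TZVP//B3LYP-D3(BJ)/def2-SVP in the gas phase came out 17.1 kcal/mol too high.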